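`C[C:7](C)=[C:4]=O.c1csc([C:1]#[CH:3])c1`

Which bonds change in this step, and what barrier do two calculations on one set of geometries give for it? As drawn, two methyl groups sit on C7 of the ketene `C[C:7](C)=[C:4]=O`, and C4, next to it, carries the oxygen; a thiophene ring sits on C1 of the alkyne `c1csc([C:1]#[CH:3])c1`, and C3, next to it, carries one hydrogen. The product is `C[C:7]1(C)[C:4](=O)[C:1](c2cccs2)=[CH:3]1`. As drawn, from left to right, this step is a [2+2] cycloaddition of a ketene with an alkyne to a cyclobutenone.

In the ketene, C7 is double-bonded to C4, and C4 is double-bonded to oxygen. C7 bears no hydrogen, and its two remaining bonds go to the methyl carbons. C4 bears nothing beyond C7 and the oxygen. The alkyne is terminal: C1 and C3 are joined by a triple bond, C3 ends the chain with its hydrogen, and C1 is bonded to the thiophene carbon next to sulfur. No bond of the five-membered thiophene ring changes.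

Two bonds form between the molecules. C7-C3 joins the carbon with the two methyl groups to the hydrogen-bearing end of the alkyne, and C4-C1 joins the carbon with the oxygen to the thiophene-bearing end. Within the ketene, C7-C4 drops to a single bond. Within the alkyne, C1-C3 is a triple bond as drawn and a double bond in the product.

New in the product is a four-membered ring of C7, C4, C1 and C3. C7 now bears its two methyl groups and two single ring bonds, and C4 retains its oxygen between two ring bonds.

Gas phase, electronic energies, barriers from the separated molecules; the geometries come from B3LYP-D3(BJ)/def2-SVP. This step's barrier is 30.1 kcal/mol at M06-2X/def2-TZVP and 29.1 kcal/mol at ωB97M-V/def2-TZVP: it moves by -1.0 kcal/mol. Of its class 33 steps are computed alike: for them that move has a median of -0.8 kcal/mol, and eight of ten lie between -1.4 kcal/mol and +0.3 kcal/mol: this step lies inside that span. For a next step of this class computed alike: add the class's median to the barrier at M06-2X/def2-TZVP and allow for 1.1 kcal/mol: in eight of ten or more of these steps the sum lay that near the barrier at ωB97M-V/def2-TZVP. This step's own sum, 29.3 kcal/mol, misses its barrier at ωB97M-V/def2-TZVP by 0.2 kcal/mol: within the allowance; with nothing added the two barriers lie 1.0 kcal/mol apart; this step is itself among the 33 steps counted.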